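Two bonds have to be made in `C[C:6](O)=[O:7].O[CH:4]=[CH2:8]>>C[C:6]1(O)[O:7][CH:4](O)[CH2:8]1`: C6-C8 forms and O7-C4 forms, while C4-C8 and C6-O7 each drop to a single bond. What changes in this step is this: a carbon-carbon bond forms, a carbon-oxygen bond forms, a carbon-carbon double bond becomes a single bond and a carbon-oxygen double bond becomes a single bond; the class of this step holds steps that start from two molecules, taken from a public data set and computed anew, that share one pattern of such changes with it. Membership goes by the changing bonds and by which of them share an atom, not by what else the molecules bear; the largest member has 10 non-hydrogen atoms. The molecule `C[C:6](O)=[O:7]` is acetic acid: C6 is its carboxyl carbon, bonded to a methyl group and a hydroxyl group and joined by a double bond to the carbonyl oxygen O7. The molecule `O[CH:4]=[CH2:8]` is vinyl alcohol, an enol: C4 bears a hydroxyl group and one hydrogen, and its double bond runs to C8, a methylene end with two hydrogens. The new bonds pair the two molecules crosswise: the methylene end C8 with the carboxyl carbon C6, and the hydroxyl-bearing C4 with the carbonyl oxygen O7. At the saddle point the reacting atoms C6, O7, C4 and C8 form a ring of four atoms. The product `C[C:6]1(O)[CH2:8][CH:4](O)[O:7]1` is an oxetane, a saturated ring of four atoms with O7 as its one oxygen. In this ring C6 bears the methyl group and a hydroxyl group, C4 bears a hydroxyl group and one hydrogen, and C8 is a methylene link. Measured from the separated molecules, the two barriers share one level, B3LYP-D3(BJ)/def2-SVP in the gas phase, which also gave geometries and harmonic frequencies; in this class two molecules meet at the saddle point. The zero-point energy is the vibrational energy left at absolute zero; the saddle point's share less the starting point's is added to the electronic barrier. For this step the calculation gives 48.7 kcal/mol in electronic energy and 49.9 kcal/mol with zero-point energy: its correction is +1.2 kcal/mol. Among 181 steps of this class the correction runs from +0.1 kcal/mol to +2.0 kcal/mol in four cases of five, with +1.0 kcal/mol as its median; the step told here lies inside that range. The rule to carry over: electronic barrier plus 1.0 kcal/mol gives the barrier with zero-point energy, within 1.0 kcal/mol for at least four in five counted steps. Checked on this step itself: 49.7 kcal/mol from the rule, 49.9 kcal/mol from the calculation, a distance of 0.2 kcal/mol, inside the margin.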